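What could the forecaster see? It saw the reaction as drawn, `C[C:1]1=[CH:2][C@@H:4]([Si:5](C)(C)C)[CH:6]=[CH:8]1>>C[C:1]1=[CH:8][C@H:6]([Si:5](C)(C)C)[CH:4]=[CH:2]1`, along with the list of bonds that change. What it could not see was any number from the calculation: no energy, no length, no charge.

The step drawn here, read from left to right, is a [1,5]-sigmatropic shift of a silyl group around a cyclopentadiene ring.

Read the drawing with me. The ring has five atoms: C1, C2, C4, C6 and C8. C1 carries the methyl group, and C4 carries a hydrogen and the trimethylsilyl group, attached through Si5. Where are the double bonds on the left? They are C1-C2 and C6-C8. And on the right? They are C4-C2 and C8-C1. C4 and C6 are directly bonded, so Si5 moves to the adjacent ring atom. Si5-C6 forms and Si5-C4 breaks. C4-C2 and C8-C1 rise to double bonds, while C6-C8 and C1-C2 drop to single bonds.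

What would you make of that with no computer at hand? The forecaster reasoned that C4 and C6 were mirror images of each other across the ring. It concluded that reactant and product should be the same compound. The transition state would have to sit exactly midway, with silicon bridging C4 and C6. The forecaster judged silicon to be an excellent migrating group, with a long, weak bond to carbon and low-lying empty orbitals. It also argued that the five-membered ring would hold C4 and C6 close, and that only a small motion of silicon would be needed. How high should the barrier be? The forecaster expected a barrier well below that of the corresponding hydrogen shift. And the lengths? Both silicon-carbon distances should stretch from a normal single bond, and they should be equal by symmetry. The transition state should be strictly central.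

Now leave the drawing and turn to the calculation. It locates a saddle point with a single imaginary frequency of 307i cm-1, and the path has a single stage.

How long is the bond that has to break? The optimised structure has Si5-C4 at 1.93 Å at the reactant end of the path. Along the path comes Si5-C4 at 2.20 Å at the transition state. The forecast of 2.25 Å for Si5-C4 came out 0.05 Å too long, which counts as a hit.

And the bond that has to form? The same saddle point shows Si5-C6 at 2.20 Å. The forecast of 2.25 Å for Si5-C6 came out 0.05 Å too long, which counts as a hit. The path ends with Si5-C6 at 1.93 Å at the product end of the path.

How far have the bonds come at the saddle point? Charges are IAO charges and bond orders are Wiberg bond orders in the IAO basis, at B3LYP-D3(BJ)/def2-SVP. Si5-C4 stands at 51% of its change in bond order at the transition state, and Si5-C6 stands at 49% of its change in bond order. The blind forecast that the transition state would be central holds: this is a central transition state. Along the path Si5-C4 and Si5-C6 change together, and the structure has a synchronicity of 0.97 at the transition state.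

What does the motion across the saddle look like? Si5-C6 makes up 50% of the stretching of the two forming and breaking bonds in the imaginary mode, and Si5-C4 makes up 50% of the stretching of the two forming and breaking bonds in the imaginary mode.

Now look at the bonds one by one. The two bonds to silicon come with Si5-C4 with a bond order of 0.39 at the transition state and Si5-C6 with a bond order of 0.38. Inside the ring you find C4-C2 with a bond order of 1.35 and C8-C1 with a bond order of 1.41. The other two ring bonds on the list show C6-C8 with a bond order of 1.35 and C1-C2 with a bond order of 1.42.

What about the charges? On the two ring atoms involved, the calculation has C4 with a charge of -0.36 e at the reactant end of the path and C6 with a charge of -0.16 e. The saddle point has C4 with a charge of -0.24 e at the transition state and C6 with a charge of -0.24 e. For the migrating atom, the two values are Si5 with a charge of 1.12 e at the reactant end of the path and Si5 with a charge of 1.14 e at the transition state.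

That leaves the energies, and you need their convention: unless something else is named, an energy here is a free energy (harmonic, 1 atm) at B3LYP-D3(BJ)/def2-TZVP on geometries from B3LYP-D3(BJ)/def2-SVP in the gas phase, and a barrier is counted from the minimum at the reactant end of the path. The step comes with a reaction energy in free energy (harmonic, 1 atm) between the minima at the two ends of the path at B3LYP-D3(BJ)/def2-TZVP//B3LYP-D3(BJ)/def2-SVP in the gas phase that comes to -0.2 kcal/mol. Does a continuum medium change the picture? Going from the gas phase to the SMD (solvation model based on density) continuum model of acetonitrile at B3LYP-D3(BJ)/def2-SVP, in electronic energy, moves the barrier, counted from the reactant at its lowest located minimum, by 0.5 kcal/mol, which counts as about the same. Going from the gas phase to the SMD (solvation model based on density) continuum model of toluene at B3LYP-D3(BJ)/def2-SVP, in electronic energy, moves the barrier, counted from the reactant at its lowest located minimum, by 0.2 kcal/mol, which counts as about the same.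

And how high is the climb itself? On the geometries optimised at B3LYP-D3(BJ)/def2-SVP, the saddle point's and those of the minima on both sides, the barrier in free energy (harmonic, 1 atm) above the minimum at the reactant end of the path in the gas phase comes to 16.5 kcal/mol at B3LYP-D3(BJ)/def2-SVP, 17.2 kcal/mol at ωB97X-D/6-311+G(d,p), 16.8 kcal/mol at ωB97X-D/def2-SVP, 16.7 kcal/mol at ωB97X-D/def2-TZVP and 16.9 kcal/mol at B3LYP-D3(BJ)/def2-TZVP. The blind forecast of 15.0 kcal/mol for the barrier in free energy (harmonic, 1 atm) above the minimum at the reactant end of the path at B3LYP-D3(BJ)/def2-TZVP//B3LYP-D3(BJ)/def2-SVP in the gas phase came out 1.9 kcal/mol too low, which counts as a hit.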